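I look at the drawing first: `Cl[c:1]1o[cH:3][cH:9][cH:4]1.C1COC([CH:7]=[O:2])O1>>Cl[C@@:1]12O[C@@H:3]([CH:9]=[CH:4]1)[O:2][C@H:7]2C1OCCO1`. One chlorine sits on C1. C1 and C3 both flank the oxygen of the five-membered furan ring, and C3 carries a hydrogen. C4 stands next to C1, and C9 stands next to C3. In the other molecule, C7 bears the aldehyde oxygen O2 and a five-membered dioxolane ring.

Now I commit to the bonds. Two bonds form: C1-C7 and C3-O2. C7-O2 drops to a single bond. C1-C4 and C9-C3 drop to single bonds, and C4-C9 rises to a double bond. The new ring holds C1, C7, O2, C3, C9 and C4, six atoms, and the old ring oxygen bridges C1 and C3. The path runs through an endo transition state with a ring of six reacting atoms.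

As drawn, from left to right, this step is a hetero-Diels-Alder reaction of a diene with a heterodienophile.

The forecaster judged both partners poor at this job. It reasoned that the furan ring must give up its delocalized stabilization. The forecaster argued that a carbonyl group would be a reluctant partner with no acid to activate it. It thought the strong, polarized pi bond would give a weak orbital match. It expected the chlorine on C1 to lower the donor ability of the furan slightly. It reasoned that the dioxolane ring would help the carbonyl accept electrons but add a cost of its own. For the reaction energy the forecaster reasoned that two new sigma bonds would replace the carbonyl pi bond and the delocalization of the furan. It expected the bridged bicycle and the lost delocalization to cancel much of the gain.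

Time to commit to an energy. Here the level is ωB97M-V/def2-TZVP//B3LYP-D3(BJ)/def2-SVP in the gas phase, energies are told in electronic energy and a barrier is measured from the separated molecules, save where something else is named. The calculation gives a 17.7 kcal/mol barrier above the separated molecules, in electronic energy at ωB97M-V/def2-TZVP//B3LYP-D3(BJ)/def2-SVP in the gas phase. As for the climb, the blind forecast of 29.0 kcal/mol for the barrier in electronic energy above the separated molecules at ωB97M-V/def2-TZVP//B3LYP-D3(BJ)/def2-SVP in the gas phase came out 11.3 kcal/mol too high.

I take one kind of energy at a time. With zero-point energy I reach a 19.4 kcal/mol barrier above the separated molecules, in electronic energy with zero-point energy at ωB97M-V/def2-TZVP//B3LYP-D3(BJ)/def2-SVP in the gas phase. The enthalpy of activation is the difference in enthalpy between the saddle point and the starting molecules, thermal vibrational energy included and the entropy term left out. For enthalpy I have an 18.5 kcal/mol barrier above the separated molecules, in enthalpy at ωB97M-V/def2-TZVP//B3LYP-D3(BJ)/def2-SVP in the gas phase. Free energy comes next, and the harmonic treatment yields a 33.6 kcal/mol barrier above the separated molecules, in free energy (harmonic, 1 atm) at ωB97M-V/def2-TZVP//B3LYP-D3(BJ)/def2-SVP in the gas phase. Treating the low modes after Grimme brings me to a 33.8 kcal/mol barrier above the separated molecules, in free energy (low modes after Grimme, 1 atm) at ωB97M-V/def2-TZVP//B3LYP-D3(BJ)/def2-SVP in the gas phase. Moving the harmonic value to the other standard state yields a 31.8 kcal/mol barrier above the separated molecules, in free energy (harmonic, 1 M) at ωB97M-V/def2-TZVP//B3LYP-D3(BJ)/def2-SVP in the gas phase. With both changes in place I arrive at a 31.9 kcal/mol barrier above the separated molecules, in free energy (low modes after Grimme, 1 M) at ωB97M-V/def2-TZVP//B3LYP-D3(BJ)/def2-SVP in the gas phase.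

Every barrier so far starts at the separated molecules. The complex of the two partners is a second starting point. From that complex I count a 22.9 kcal/mol barrier above the complex of the two partners, in electronic energy at ωB97M-V/def2-TZVP//B3LYP-D3(BJ)/def2-SVP in the gas phase. The free-energy count from there comes to a 25.8 kcal/mol barrier above the complex of the two partners, in free energy (low modes after Grimme, 1 M) at ωB97M-V/def2-TZVP//B3LYP-D3(BJ)/def2-SVP in the gas phase.

Where does the step lead? It ends at a reaction energy that comes to -5.0 kcal/mol between the separate, relaxed molecules of the two sides, in electronic energy at ωB97M-V/def2-TZVP//B3LYP-D3(BJ)/def2-SVP in the gas phase. The blind forecast of -4.0 kcal/mol for the reaction energy in electronic energy between the separate, relaxed molecules of the two sides at ωB97M-V/def2-TZVP//B3LYP-D3(BJ)/def2-SVP in the gas phase came out 1.0 kcal/mol too high, which counts as a hit. I also write down a reaction energy that comes to 0.2 kcal/mol between the minima at the two ends of the path, in electronic energy at ωB97M-V/def2-TZVP//B3LYP-D3(BJ)/def2-SVP in the gas phase. My last entry is a reaction energy that comes to 6.0 kcal/mol between the minima at the two ends of the path, in electronic energy at B3LYP-D3(BJ)/def2-SVP in the gas phase.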